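`CCOc1ccc[n:4]c1.COC(=O)[CH2:2][Cl:8]`

N4-C2 has to form and C2-Cl8 has to break in `CCOc1ccc[n:4]c1.COC(=O)[CH2:2][Cl:8]>>CCOc1ccc[n+:4]([CH2:2]C(=O)OC)c1.[Cl-:8]`. The step drawn here, read from left to right, is a Menshutkin-type alkylation of an azine at nitrogen by an alkyl halide.

Take the structures one at a time. The molecule `CCOc1ccc[n:4]c1` is a ring of six atoms, five carbons and one nitrogen, with an ethoxy group on one of the carbons. N4 is that ring nitrogen, and in the drawn structure it is bonded to two ring carbons and carries no charge. The molecule `COC(=O)[CH2:2][Cl:8]` is a methyl ester. Its methylene carbon is C2, which holds two hydrogens, the carbonyl carbon of the ester group and Cl8.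

On the right of the arrow, `CCOc1ccc[n+:4]([CH2:2]C(=O)OC)c1` has C2 bonded to N4, and N4 carries a formal positive charge there. The chlorine stands alone as `[Cl-:8]`, with a formal negative charge. The ethoxy group and the ester group are drawn the same on both sides. Two neutral molecules stand on the left, a cation and an anion on the right.

The atoms to watch are N4, C2 and Cl8. The level is B3LYP-D3(BJ)/ma-def2-SVP (with p functions on hydrogen) in a conductor-like polarizable continuum model of acetonitrile and the energies are given in electronic energy, unless something else is named; a barrier is counted from the complex of the two partners; the geometries were optimised in that medium too. By bond order is meant the Wiberg bond order in the IAO basis. Where do N4, C2 and Cl8 stand on the climb towards the saddle point? In the calculation, 26% into the stretch of the path in which the bonds change, the electronic energy at B3LYP-D3(BJ)/ma-def2-SVP (with p functions on hydrogen) in a conductor-like polarizable continuum model of acetonitrile stands at 9.9 kcal/mol above the complex of the two partners; N4-C2 is 2.29 Å long (bond order 0.17), C2-Cl8 is 2.10 Å long (0.69).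

Where does the transition state lie? The transition state lies at 42% of the stretch of the path in which the bonds change.

How high is it? The climb comes out as a barrier in electronic energy above the complex of the two partners at B3LYP-D3(BJ)/ma-def2-SVP (with p functions on hydrogen) in a conductor-like polarizable continuum model of acetonitrile that comes to 12.0 kcal/mol. Beside it stands a barrier in electronic energy above the complex of the two partners at ωB97M-V/def2-TZVP//B3LYP-D3(BJ)/ma-def2-SVP (with p functions on hydrogen) in a conductor-like polarizable continuum model of acetonitrile that comes to 19.3 kcal/mol.

How far have the bond changes come there? Judged by how far the bond changes have come at the transition state, 40% on average (under 40% early, over 60% late), the transition state is central; the per cent of the stretch says where it lies on the way, which is another measure. Along the path the bonds change in one stage.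

Now turn to the other side of the saddle point, where the atoms to look at are again N4, C2 and Cl8. On that side, 95% into the stretch of the path in which the bonds change, the electronic energy at B3LYP-D3(BJ)/ma-def2-SVP (with p functions on hydrogen) in a conductor-like polarizable continuum model of acetonitrile stands at 10.3 kcal/mol below the complex of the two partners; N4-C2 is 1.61 Å long (bond order 0.85), C2-Cl8 is 2.77 Å long (0.05). At 95% of that stretch the path is not yet at its end: the energy there lies 13.0 kcal/mol above the minimum at the product end of the path. The calculation gives a reaction energy of -23.3 kcal/mol in electronic energy between the minima at the two ends of the path at B3LYP-D3(BJ)/ma-def2-SVP (with p functions on hydrogen) in a conductor-like polarizable continuum model of acetonitrile. B3LYP-D3(BJ)/ma-def2-SVP puts this step's reaction energy too low: on the same geometries ωB97M-V/def2-TZVP gives -14.5 kcal/mol.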